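I start with what is drawn. The reactant is `CCCN=C=N`, with labels `C[CH2:9][CH2:6][N:5]=C=N`. C6 is the carbon on nitrogen N5. It carries H6 and is bonded to the methylene carbon C9. C9 carries a methyl group on its other side. Beyond N5 sits the cumulated chain of carbon and a terminal nitrogen.

Now the products. One is `C[CH3:9]`, the other is `[CH-:6]=[N+:5]=C=N`. The bond C9-C6 breaks. The bond C6-H6 breaks. The bond C9-H6 forms. So H6 hops from C6 to its neighbour, and C9 departs with its methyl group as a closed-shell alkane. C6 stays on N5 with a formal negative charge, and N5 is drawn positive. The three reacting atoms C6, H6 and C9 make a ring of three atoms at the transition state.

What would one expect from the structures alone? The forecaster pictured the step as the reverse of a carbene inserting into a carbon-hydrogen bond. The forecaster reasoned that such insertions should meet almost no hindrance of their own, so the reverse would have to climb nearly the whole energetic cost of the fragmentation. It reasoned that donation from N5 should stabilise the divalent carbon, and that the cost would remain high all the same. The transition state was therefore expected to lie late, near the fragments. The forecaster thought that in an insertion the hydrogen should engage at the start and the carbon-carbon bond should close at the end. Run backwards, the carbon-carbon cleavage would then come ahead of the hydrogen transfer, and the motion should run in two stages over a single saddle.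

Now I walk the path. Two conventions come with me. For the bonds, bond orders are Wiberg bond orders in the IAO basis. For the energies, unless something else is named, an energy here is an electronic energy at B3LYP-D3(BJ)/def2-SVP in the gas phase, and a barrier is counted from the minimum at the reactant end of the path.

I look at the three-atom ring on the reactant side of the climb, and ask where H6 stands between its two carbons. The calculation finds that 27% into the stretch of the path in which the bonds change, the electronic energy at B3LYP-D3(BJ)/def2-SVP in the gas phase stands at 90.1 kcal/mol above the minimum at the reactant end of the path; C9-H6 is 1.45 Å long (bond order 0.22), C6-H6 is 1.19 Å long (0.68), C9-C6 is 1.89 Å long (0.68).

Where is the top? According to the calculation, the transition state comes at 41% of the stretch of the path in which the bonds change. At that place, at the transition state, C9-C6 and C6-H6 are about equally far along. Likewise, at the transition state, C6-H6 and C9-H6 are about equally far along. On the position of the saddle: the blind forecast that the transition state would be late does not hold: judged by how far the bond changes have come, the transition state is central.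

How high is it? The calculation gives a barrier of 98.8 kcal/mol in electronic energy above the minimum at the reactant end of the path at B3LYP-D3(BJ)/def2-SVP in the gas phase. On the same geometry, the second method gives a barrier of 101.0 kcal/mol in electronic energy above the minimum at the reactant end of the path at ωB97M-V/def2-TZVP//B3LYP-D3(BJ)/def2-SVP in the gas phase. On the height: the blind forecast of 85.0 kcal/mol for the barrier in electronic energy above the minimum at the reactant end of the path at B3LYP-D3(BJ)/def2-SVP in the gas phase came out 13.8 kcal/mol too low.

I go past the saddle. What to look at next is how the alkane stands relative to C6, and to which carbon H6 now belongs. The calculation finds that 74% into the stretch of the path in which the bonds change, the electronic energy at B3LYP-D3(BJ)/def2-SVP in the gas phase stands at 86.8 kcal/mol above the minimum at the reactant end of the path; C9-H6 is 1.10 Å long (bond order 0.83), C6-H6 is 1.68 Å long (0.12), C9-C6 is 2.28 Å long (0.13).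

Now the sequence of the two breaking bonds. From the calculation, C9-C6 reaches half of its change at 37% of the stretch of the path in which the bonds change. Beside it, C6-H6 reaches half of its change at 38% of that stretch. On the sequence: the blind forecast that C9-C6 would change before C6-H6 along the path stays open: the calculation does not settle it.

The shape of the path remains. On that: the forecast that the path would run in two stages does not hold: the path runs in one stage.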